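`COC(=O)[C:9]1=[C:8](C=O)[C@@H:4]2CC[C@H:7]1[C:6]2=[O:5]`

Start with the bonds that have to be made and broken, C4-C6 and C7-C6 among them, and look at the reaction as you do: `COC(=O)[C:9]1=[C:8](C=O)[C@@H:4]2CC[C@H:7]1[C:6]2=[O:5]>>COC(=O)[C:9]1=[CH:7]CC[CH:4]=[C:8]1C=O.[C-:6]#[O+:5]`. As drawn, from left to right, this step is a cheletropic loss of carbon monoxide from a cyclic ketone to a diene. What is the reactant? You have a bicyclic ketone in which the carbonyl carbon C6, double-bonded to O5, bridges C4 and C7 on its own. C4 and C7 each carry one hydrogen and a methylene group, and the two methylene groups are bonded to each other. C4 is also bonded to C8, and C7 to C9. C8-C9 is drawn as a double bond, with a formyl group on C8 and a methyl ester group on C9. What breaks? C4-C6 and C7-C6, both at C6. What is made? No pair of separate atoms gets a new bond. Instead, C4-C8 rises to a double bond, C9-C7 rises to a double bond, and C8-C9 drops to a single bond. You are left with a six-membered ring diene. C6 and O5 leave as carbon monoxide, where C6-O5 is drawn as a triple bond. Nothing was optimised in a solvent model: the gas-phase geometries are kept, and the energy in such a model is computed on them as they are; every barrier here is an electronic energy at B3LYP-D3(BJ)/def2-SVP; each barrier stands above the reactant at its lowest located minimum. In the gas phase this step's barrier is 33.5 kcal/mol; in a conductor-like polarizable continuum model of acetonitrile it is 34.7 kcal/mol, a shift of +1.2 kcal/mol with the change of medium. Among the steps counted for the class, 453 in all, the shift of the barrier has +1.9 kcal/mol as its median and +1.0 kcal/mol to +2.4 kcal/mol as the span of eight in ten; this step, itself counted, lies within that span. For a further step that belongs to this class, add 1.9 kcal/mol to its barrier in the gas phase to estimate the one in the conductor-like model of acetonitrile; the margin that goes with the estimate is 0.9 kcal/mol, the farthest that the span runs from its median; the margin is as wide as the shift scatters in the class and says nothing of a model's accuracy. With this step's own numbers the rule reads 33.5 kcal/mol plus 1.9 kcal/mol, or 35.4 kcal/mol, while the conductor-like model of acetonitrile gives 34.7 kcal/mol; the gap, 0.7 kcal/mol, lies inside the margin; had nothing been added, 1.2 kcal/mol would lie between the two.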